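`[CH:2]#[N+:4][NH-:7].c1ccc(/[CH:8]=[N:6]/c2ncco2)cc1`

Five atoms make up the ring in which the bonds change: C2, N4, N7, C8 and N6. What exactly is on the page? The step as drawn is `[CH:2]#[N+:4][NH-:7].c1ccc(/[CH:8]=[N:6]/c2ncco2)cc1>>c1ccc([C@@H:8]2[NH:7][N:4]=[CH:2][N:6]2c2ncco2)cc1`. As drawn, from left to right, this step is a 1,3-dipolar cycloaddition of a nitrile imine to an imine. It has to be clear who brings which atoms: partner A is `[CH:2]#[N+:4][NH-:7]`, which bears C2, N4 and N7, and partner B is `[CH:8](=[N:6]\c1ncco1)/c1ccccc1`, which bears N6 and C8. Two bonds must form, C2-N6 and N7-C8. In the drawing, N6-C8 drops to a single bond, and C2-N4 goes from triple to double. C8 carries a phenyl group, N6 carries an oxazolyl group, and C2 and N7 each carry one hydrogen. The drawing leaves the real questions open. Do the two new bonds grow evenly, or does one run ahead? Which partner gives electrons, and what does the bending cost?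

Start with the structure between the two ends. Is it a genuine saddle point? It has a single imaginary frequency of 360i cm-1. Its forming bonds stand at 2.11 Å for C2-N6 and 2.28 Å for N7-C8 at the transition state. Lengths alone give no measure of progress; for that, bond orders are needed. Charges are IAO charges and bond orders are Wiberg bond orders in the IAO basis, at B3LYP-D3(BJ)/def2-SVP. The same structure has C2-N6 with a bond order of 0.30 at the transition state and N7-C8 with a bond order of 0.26. Has one bond moved ahead of the other? At the transition state, C2-N6 and N7-C8 are about equally far along. And where on the path does this point lie? On average the two forming bonds stand at 27% of their change in bond order at the transition state, and the saddle point is early.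

Energies are next, and unless something else is named, an energy here is an electronic energy at B3LYP-D3(BJ)/def2-TZVP on geometries from B3LYP-D3(BJ)/def2-SVP in the gas phase, and a barrier is counted from the complex of the two partners. Which way do the electrons go? Among the frontier orbitals, the gap from the HOMO of partner A to the LUMO of partner B at B3LYP-D3(BJ)/def2-SVP, 4.3 eV, is smaller than the gap from the HOMO of partner B to the LUMO of partner A at B3LYP-D3(BJ)/def2-SVP, 5.6 eV. Following the charge itself, partner A has given up 0.07 e of charge at the transition state, and partner B has taken up 0.07 e of charge at the transition state. What does the bending cost? The electronic distortion energy of partner B at B3LYP-D3(BJ)/def2-SVP in the gas phase, 4.7 kcal/mol, is smaller than that of partner A, 16.0 kcal/mol. What do the bent partners get back from each other? They meet with an electronic interaction energy of -17.1 kcal/mol between the two distorted partners at the transition state at B3LYP-D3(BJ)/def2-SVP in the gas phase. How high is the step, then? The calculation gives a 10.9 kcal/mol barrier in electronic energy above the complex of the two partners at B3LYP-D3(BJ)/def2-TZVP//B3LYP-D3(BJ)/def2-SVP in the gas phase. And where does it end? The path closes on a -43.1 kcal/mol reaction energy in electronic energy between the minima at the two ends of the path at B3LYP-D3(BJ)/def2-TZVP//B3LYP-D3(BJ)/def2-SVP in the gas phase. On the same geometries the more reliable ωB97M-V/def2-TZVP gives this step a reaction energy of -55.4 kcal/mol.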